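Each terminus of the dipole `[CH:8]#[N+:9][NH-:6]` carries one hydrogen: C8 at the carbon end, N6 at the nitrogen end. The central atom N9 bears the formal positive charge and has no hydrogen, while N6 bears the formal negative charge. The alkyne `c1cc(C[C:1]#[CH:2])co1` is terminal: C2 carries a hydrogen, whereas C1 carries a methylene group that leads on to a furan ring. Hydrogen is the one substituent on the dipole termini, and the furylmethyl group on C1 is what tells the two alkyne carbons apart.

Two orientations are open. One of them, `[CH:8]#[N+:9][NH-:6].c1cc(C[C:1]#[CH:2])co1>>c1cc(C[c:1]2[nH:6][n:9][cH:8][cH:2]2)co1`, forms C8-C2 and N6-C1 and goes by the name substituted carbon at nitrogen; its product is `c1cc(Cc2ccoc2)[nH]n1`. The other, `[CH:8]#[N+:9][NH-:6].c1cc(C[C:1]#[CH:2])co1>>c1cc(C[c:1]2[cH:8][n:9][nH:6][cH:2]2)co1`, forms C8-C1 and N6-C2 and goes by the name substituted carbon at carbon; its product is `c1cc(C[c:1]2[cH:8][n:9][nH:6][cH:2]2)co1`. In each product N6 keeps its hydrogen and N9 stands beside it in the new five-membered ring.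

The forecaster reasoned that the alkyl group on C1 would push electron density toward C2. It thought that C2 would then be the nucleophilic end of the alkyne. The forecaster assumed that C8 would be the electrophilic end of the dipole and that N6 would be its nucleophilic end. The forecaster judged that the favourable pairing would match C2 with C8 and C1 with N6. It argued that the furylmethyl group on C1 would meet repulsion at a strongly forming C8-C1 contact, and that the looser contact to N6 would cost less. The forecaster expected that the substituted carbon at nitrogen path would have the lower barrier.

What follows is electronic energy at ωB97M-V/def2-TZVP on geometries from B3LYP-D3(BJ)/def2-SVP in the gas phase, with each barrier counted from the separated molecules, wherever nothing else is named. The blind forecast that the substituted carbon at nitrogen path would have the lower barrier does not hold: the barrier in electronic energy above the separated molecules at ωB97M-V/def2-TZVP//B3LYP-D3(BJ)/def2-SVP in the gas phase on the substituted carbon at carbon path, 9.5 kcal/mol, and that on the substituted carbon at nitrogen path, 9.0 kcal/mol, are about the same.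

Charges are IAO charges and bond orders are Wiberg bond orders in the IAO basis, at B3LYP-D3(BJ)/def2-SVP. Each path passes through a transition state in which the reacting atoms form a ring of five atoms. The transition state is early in both paths. The forming bonds define the geometry of each saddle point. The optimised structure has 2.30 Å for C8-C2 and 2.47 Å for N6-C1 at the transition state of the substituted carbon at nitrogen path. The rival orientation has 2.32 Å for C8-C1 and 2.42 Å for N6-C2 at the transition state of the substituted carbon at carbon path. At the transition state of the substituted carbon at carbon path, C8-C1 and N6-C2 are about equally far along.

The charges at these saddle points divide into those of the dipole termini and those of the alkyne carbons. On the dipole side, the two paths are about the same in the charge on C8 and the charge on N6, all at the transition state. The alkyne carbons carry -0.25 e on C2 at the transition state of the substituted carbon at nitrogen path and -0.01 e on C1. In the rival orientation they carry -0.05 e on C1 at the transition state of the substituted carbon at carbon path and -0.23 e on C2.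

With geometries and charges in view, the barriers return for a direct comparison: the barrier in electronic energy above the separated molecules at ωB97M-V/def2-TZVP//B3LYP-D3(BJ)/def2-SVP in the gas phase of the substituted carbon at nitrogen path and that of the substituted carbon at carbon path lie 0.5 kcal/mol apart, which counts as about the same. The substituted carbon at nitrogen path and the substituted carbon at carbon path lie too close to name a winner. At the product end of each path, the reaction energy in electronic energy between the separate, relaxed molecules of the two sides at ωB97M-V/def2-TZVP//B3LYP-D3(BJ)/def2-SVP in the gas phase on the substituted carbon at nitrogen path, -113.1 kcal/mol, is lower than that on the substituted carbon at carbon path, -110.9 kcal/mol. Barriers also come from the geometry step itself, where the barrier in electronic energy above the separated molecules at B3LYP-D3(BJ)/def2-SVP in the gas phase on the substituted carbon at carbon path, 6.6 kcal/mol, and that on the substituted carbon at nitrogen path, 5.9 kcal/mol, are about the same.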